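Begin with what surrounds the reacting atoms in `Clc1cccc(C/[CH:9]=[O+:3]/[BH3-:8])c1`. C9 is an aldehyde carbon: it carries one hydrogen, a double bond to O3 and a methylene group, and that methylene group links it to a benzene ring. The ring has a chlorine in the meta position to the side chain. O3 is bonded to C9 and to B8 and carries the formal positive charge. B8 carries three hydrogens, one of them named H8, and the formal negative charge. So the left side is an aldehyde with a borane attached at its oxygen. The right side of the arrow is `Clc1cccc(C[CH2:9][O:3][BH2:8])c1`. As drawn, from left to right, this step is a hydride shift from boron to carbon in the Lewis adduct of a borane and a carbonyl compound.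

Each side is a single molecule made of the same atoms, and the benzene ring, its chlorine and the methylene group appear unchanged on both sides. The hydrogen to watch is H8. C9 and B8 are both bonded to O3, so H8 passes between two neighbours of one oxygen atom. The B8-H8 bond breaks. C9-O3 drops to a single bond. B8-O3 is drawn as a single bond on both sides of the arrow. The formal charges on O3 and B8 are gone from the right-hand drawing. New in the product is the H8-C9 bond: C9 now bears two hydrogens, and B8 bears two hydrogens and O3. O3 now links the saturated carbon C9 to boron.

Barriers from the reactant at its lowest located minimum, in electronic energy, in the gas phase, on geometries optimised at B3LYP-D3(BJ)/def2-SVP. From B3LYP/def2-SVP to B3LYP-D3(BJ)/def2-SVP this step's barrier goes from 16.3 kcal/mol to 15.6 kcal/mol: by -0.7 kcal/mol. Its class, 120 steps computed alike, has a median of -1.0 kcal/mol for that change, with eight of ten from -1.9 kcal/mol to -0.5 kcal/mol: this step lies inside that span. For a next step of this class computed alike: add the class's median to the barrier at B3LYP/def2-SVP and allow for 0.9 kcal/mol: in eight of ten or more of these steps the sum lay that near the barrier at B3LYP-D3(BJ)/def2-SVP. This step's own sum, 15.3 kcal/mol, misses its barrier at B3LYP-D3(BJ)/def2-SVP by 0.3 kcal/mol: within the allowance; without the median added the miss is 0.7 kcal/mol; this step is one of the 120 steps counted.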